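Two bonds are at stake in `COC(OC)[C@@H:3]([CH:2]=[CH2:5])[S:1][C:4]#[N:6]>>COC(OC)/[CH:3]=[CH:2]/[CH2:5][N:6]=[C:4]=[S:1]`: N6-C5 forms between the nitrogen and the far end of the vinyl unit, and S1-C3 breaks at the stereogenic carbon. The reactant is an open chain. C3 carries one hydrogen, the sulfur S1, the vinyl unit of C2 and C5, and a neighbouring carbon that bears two methoxy groups. S1 is joined to C4, and C4 is triply bonded to the nitrogen N6, which makes a thiocyanate group of these three atoms. C5 is the methylene end of the double bond to C2. S1, C4, N6, C5, C2 and C3 form a ring of six atoms in the transition state. In the same step, C4-S1 rises to a double bond, N6-C4 drops to a double bond, C3-C2 rises to a double bond and C2-C5 drops to a single bond. What is new in the product is an isothiocyanate group on C5, now a saturated methylene carbon, and a double bond at C3, which now bears its hydrogen and the methoxy-bearing carbon. 35 reactions that we have computed ourselves make up a card (the numbers of one class's reactions, counted together) of this reaction's class: each is, as drawn, a [3,3]-sigmatropic rearrangement of an allylic cyanate or thiocyanate to an isocyanate or isothiocyanate; all of them start from an allyl thiocyanate; the card takes, of each reaction, the path that forms the new stereogenic double bond in the (E) form. At ωB97M-V/def2-TZVP//B3LYP-D3(BJ)/def2-SVP in the gas phase, all energies are electronic; a barrier counts from the minimum at the reactant end of the path. Half of the card's barriers lie under 22.8 kcal/mol, half over it; the middle eight tenths reach from 22.5 kcal/mol to 25.4 kcal/mol. With each member left out in turn, the median of the others misses its barrier by 1.0 kcal/mol on the mean and comes within two kcal/mol for 74% of them. The card's estimate for this reaction, made without it, comes to 22.8 kcal/mol. The calculation on this reaction itself puts the barrier at 25.3 kcal/mol. The range of eight in ten of the card's barriers has this one at its upper edge, within 0.1 kcal/mol of that end. By 2.5 kcal/mol the estimate is too low: a miss larger than the card's mean error, 1.0 kcal/mol. At the saddle point, N6-C5 measures 2.16 Å to 2.25 Å in eight of ten of the card's reactions, 2.24 Å by the card's estimate and 2.17 Å in the calculation; S1-C3 measures 2.60 Å to 2.69 Å in eight of ten of the card's reactions, 2.65 Å by the card's estimate and 2.59 Å in the calculation.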